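`N#Cc1cccc(-[n:4]2[n:2][n:1][c:9](-c3ccccc3)[n:3]2)c1`

A phenyl group sits on C9 and a benzene ring with a cyano group meta to its point of attachment sits on N4, both atoms belonging to the five-membered ring of the reactant in `N#Cc1cccc(-[n:4]2[n:2][n:1][c:9](-c3ccccc3)[n:3]2)c1>>N#Cc1cccc([N-:4][N+:3]#[C:9]c2ccccc2)c1.[N:2]#[N:1]`. As drawn, from left to right, this step is a loss of dinitrogen from a 2,5-disubstituted tetrazole to a nitrile imine. The reactant `N#Cc1cccc(-[n:4]2[n:2][n:1][c:9](-c3ccccc3)[n:3]2)c1` carries no formal charge. Read around its ring, the atoms run N4, N2, N1, C9, N3 and back to N4: four nitrogens and one carbon. N4 and C9 are the two substituted ring atoms, whereas N1, N2 and N3 bear no group at all. N3 stands between the two substituted atoms and is bonded to both of them, while the pair N2 and N1 makes up the other path between them around the ring. Two ring bonds break: C9-N1 and N4-N2. These are the two bonds that tie the pair N1 and N2 to the rest of the ring. That pair leaves as one molecule, dinitrogen, `[N:2]#[N:1]`, in which N2-N1 is drawn as a triple bond. The remaining atoms make up the open chain of `N#Cc1cccc([N-:4][N+:3]#[C:9]c2ccccc2)c1`: N4, now bearing a formal negative charge beside its aryl group, is bonded to N3, which bears a formal positive charge and is drawn with a triple bond to C9, and C9 keeps its phenyl group. The cyano group and both benzene rings are drawn alike on the two sides of the arrow. Gas phase, electronic energies, barriers from the reactant at its lowest located minimum; the geometries come from B3LYP-D3(BJ)/def2-SVP. From B3LYP-D3(BJ)/def2-SVP to B3LYP-D3(BJ)/def2-TZVP this step's barrier goes from 36.8 kcal/mol to 33.1 kcal/mol: by -3.7 kcal/mol. In its class, 125 steps computed alike, the same change comes to -3.5 kcal/mol in the median and to between -3.8 kcal/mol and -3.2 kcal/mol in eight of ten: this step lies inside that span. What to allow for on a next step of this class computed alike: 0.3 kcal/mol around the barrier at B3LYP-D3(BJ)/def2-SVP with the class's median added, as in eight of ten or more of these steps. For this step the sum is 33.3 kcal/mol and the barrier at B3LYP-D3(BJ)/def2-TZVP 33.1 kcal/mol: 0.2 kcal/mol apart, within the allowance.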